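`C[C:9]1=[CH:2]C[CH:7]=[CH:3]1.C[CH:8]=[O:4]`

Two bonds have to form, C7-C8 and C2-O4, in this reaction: `C[C:9]1=[CH:2]C[CH:7]=[CH:3]1.C[CH:8]=[O:4]>>C[C:9]1=[CH:3][C@@H:7]2C[C@H:2]1[O:4][C@@H:8]2C`.

The step drawn here, read from left to right, is a hetero-Diels-Alder reaction of a diene with a heterodienophile.

What are the two molecules on the left? One is a five-membered carbon ring, `C[C:9]1=[CH:2]C[CH:7]=[CH:3]1`, a methylcyclopentadiene. Its double bonds are C9-C2 and C7-C3, joined through the single bond C3-C9, and a methylene group links C2 to C7. The other is acetaldehyde, `C[CH:8]=[O:4]`, with its double bond C8-O4.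

What sits at the reacting atoms? C9 carries a methyl group, and C8 carries a methyl group and a hydrogen. C2, C3 and C7 carry one hydrogen each.

What is gone on the right? C8-O4 drops to a single bond. C9-C2 drops to a single bond, C7-C3 drops to a single bond, and C3-C9 rises to a double bond.

What is the product? It is the bicycle `C[C:9]1=[CH:3][C@@H:7]2C[C@H:2]1[O:4][C@@H:8]2C`: a six-membered ring of C7, C8, O4, C2, C9 and C3, bridged between C2 and C7 by the methylene group.

Reaction energies are differences between the separate, relaxed molecules of the two sides; the comparison is of electronic energies in the gas phase; the geometries come from B3LYP-D3(BJ)/def2-SVP and stay the same at both levels.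

This step's reaction energy is -9.8 kcal/mol at B3LYP-D3(BJ)/def2-SVP and -3.4 kcal/mol at B3LYP-D3(BJ)/def2-TZVP; that is a shift of +6.4 kcal/mol.

For this class (648 counted steps), shifts run from +4.2 kcal/mol to +7.8 kcal/mol in eight cases of ten, with a median of +6.6 kcal/mol; this step is among those counted and lies inside that span.

On a further step of the class, the class's rule gives its reaction energy at B3LYP-D3(BJ)/def2-TZVP as the one at B3LYP-D3(BJ)/def2-SVP plus 6.6 kcal/mol, allowing 2.4 kcal/mol, as far as that span reaches from the median; what the margin covers is the shift's spread among the counted steps, not the error of either level.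

This step by the rule: -9.8 kcal/mol plus 6.6 kcal/mol comes to -3.2 kcal/mol; at B3LYP-D3(BJ)/def2-TZVP the calculation gives -3.4 kcal/mol; the difference, 0.2 kcal/mol, is inside the margin. B3LYP-D3(BJ)/def2-TZVP puts this step's reaction energy too high: on the same geometries ωB97M-V/def2-TZVP gives -11.7 kcal/mol.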